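Question: in the step `CC(=O)[N-:6]/[N+:2](C)=[N:5]/C.C=CC[CH:4]=[CH2:7]>>C=CC[C@@H:4]1[N:5](C)[N:2](C)[N:6](C(C)=O)[CH2:7]1`, which bonds change, and what barrier does the calculation give for it?

As drawn, from left to right, this step is a 1,3-dipolar cycloaddition of an azimine to an alkene.

Two bonds have to be made, N5-C4 and N6-C7. N5-N2 drops to a single bond, and C4-C7 drops to a single bond. No bond breaks and no atom is lost.

The azimine `CC(=O)[N-:6]/[N+:2](C)=[N:5]/C` is an open chain of three nitrogens, N6, N2 and N5. N6 is one end of the chain: it carries the formal negative charge and an acetyl group. N2 is the central atom: it carries the formal positive charge and a methyl group, and it is double-bonded to N5. N5 is the other end of the chain and bears a methyl group of its own.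

The other molecule, `C=CC[CH:4]=[CH2:7]`, is a diene of five carbons, with one methylene group between its two double bonds. The double bond that reacts is C4-C7. C4 bears one hydrogen and the methylene group that links it to the second double bond, which stays as drawn. C7 is a methylene end with two hydrogens. The nitrogen with the methyl group, N5, therefore pairs with the substituted carbon C4, and the nitrogen with the acetyl group, N6, pairs with the unsubstituted carbon C7.

The product `C=CC[C@H:4]1[CH2:7][N:6](C(C)=O)[N:2](C)[N:5]1C` holds a new saturated five-membered ring of three nitrogens and two carbons, closed by N5-C4 and N6-C7. Its formal charges are gone, and C4 is now a stereocentre that bears the allyl chain.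

Geometries from B3LYP-D3(BJ)/def2-SVP; on them electronic energies in the gas phase, barriers from the separated molecules.

+6.2 kcal/mol: by so much this step's barrier moves from B3LYP-D3(BJ)/def2-SVP, 2.3 kcal/mol, to B3LYP-D3(BJ)/def2-TZVP, 8.5 kcal/mol.

Over 162 steps of the class, computed alike, that change has a median of +6.4 kcal/mol; its middle eight tenths run from +4.5 kcal/mol to +7.8 kcal/mol: this step lies inside that span.

The barrier at B3LYP-D3(BJ)/def2-SVP with the class's median added came within 1.9 kcal/mol of the barrier at B3LYP-D3(BJ)/def2-TZVP in eight of ten or more of these steps: allow for as much on a next step of the class.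

For this step the sum is 8.7 kcal/mol and the barrier at B3LYP-D3(BJ)/def2-TZVP 8.5 kcal/mol: 0.2 kcal/mol apart, within the allowance; without the median added the miss is 6.2 kcal/mol; this step is one of the 162 steps counted.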